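Which atoms bear labels, and what is each in its molecule as drawn? The first reaction is `O=C(O)/[N:10]=[CH:8]/O>>[H]/[O+]=[C-:8]/[NH:10]C(=O)O`. Its reactant `O=C(O)/[N:10]=[CH:8]/O` has three named atoms. C8 is a carbon with a double bond to nitrogen, and it carries a hydroxyl group and the hydrogen H8. N10 is the nitrogen at the other end of that double bond, and its second substituent is a carboxylic acid group. H8 is the one hydrogen on carbon in the whole molecule. The other two hydrogens are bonded to oxygen.

The second reaction is `[H]/N=C\[N:7](N)[CH2:4][CH3:6]>>[H]/N=C\[N+:7](N)=[C-:4]\[H].[CH4:6]`. Its reactant `[H]/N=C\[N:7](N)[CH2:4][CH3:6]` has four named atoms. N7 is a nitrogen with three substituents: an amino group, an ethyl group, and a carbon that is doubly bonded to an imine nitrogen bearing hydrogen. C4 is the methylene carbon of the ethyl group, bonded to N7. H4 is one of the two hydrogens on C4. C6 is the methyl carbon at the end of the ethyl group.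

Which bonds change in the first reaction? H8 moves from carbon to the neighbouring nitrogen. C8-H8 breaks and N10-H8 forms: one bond of each kind, and nothing leaves the molecule. The product `[H]/[O+]=[C-:8]/[NH:10]C(=O)O` keeps the carboxylic acid group on N10, which now also carries the former H8. C8 has no hydrogen left. It is drawn with a negative formal charge and a double bond to the oxygen of the former hydroxyl group. That oxygen, still bearing its hydrogen, is drawn with a positive formal charge. The carbon-nitrogen double bond of the reactant is drawn as a single bond in the product.

Which bonds change in the second reaction? H4 moves from C4 to C6, its neighbour in the ethyl group. C4-H4 breaks, C6-H4 forms, C4-C6 breaks. One bond forms and two break. The methyl group with H4 added is methane, `[CH4:6]`, a molecule of its own. What stays is `[H]/N=C\[N+:7](N)=[C-:4]\[H]`. In it C4 carries a single hydrogen and a negative formal charge, N7 a positive one, and C4-N7 rises to a double bond. The amino group and the imine arm on N7 are drawn unchanged.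

Where are the two alike, read off the drawings? In each a hydrogen leaves a carbon that is bonded to nitrogen and lands on an atom directly joined to that carbon. In each that carbon ends with a negative formal charge, doubly bonded to a neighbour with a positive one, and no net charge arises. Each reactant holds a carbon-nitrogen double bond, and each is an open chain with no ring.

Where are they unlike? The first reaction's molecule holds three oxygen atoms, the second's none. A carbon-carbon bond breaks in the second reaction, and the first reaction's molecule has no such bond at all. The travelling hydrogen ends on nitrogen in the first reaction and on carbon in the second. The positive formal charge is drawn on oxygen in the first product and on nitrogen in the second. And the count of molecules? On that count, the second reaction turns one molecule into two, the first reaction one into one; in both a hydrogen is among the atoms whose bonds form or break.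

How high is each barrier, and in which kind of energy? The level is ωB97M-V/def2-TZVP on geometries from B3LYP-D3(BJ)/def2-SVP in the gas phase throughout; each barrier is counted from the minimum at the reactant end of the path. The frequencies at B3LYP-D3(BJ)/def2-SVP give the zero-point and thermal terms; the temperature is 298.15 K. For the first reaction, in kcal/mol: 81.9 in electronic energy, 78.1 with zero-point energy, 78.1 as an enthalpy, 78.2 as a free energy (harmonic, 1 atm), 78.1 as a free energy (low modes after Grimme, 1 M). The barrier of the second reaction, kind by kind, in kcal/mol: 83.1 (electronic energy), 77.8 (with zero-point energy), 78.2 (enthalpy), 77.4 (free energy, harmonic, 1 atm), 77.3 (free energy, low modes after Grimme, 1 M).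

What does zero-point energy do to each barrier? In the calculation, zero-point energy shifts the second reaction's barrier by -5.3 kcal/mol and the first reaction's by -3.8 kcal/mol; 1.5 kcal/mol lies between the two steps, and the lower one is the second reaction's.

What comes with the step from enthalpy to free energy? By the computed frequencies, going from enthalpy to free energy (harmonic, 1 atm) moves the first reaction's barrier by +0.1 kcal/mol and the second's by -0.8 kcal/mol: about the same step in both. And the change of standard state? From 1 atm to 1 M neither free-energy barrier moves: in each reaction one species becomes one saddle point.

How do the two zero-point steps stand among other computed reactions of their kinds? Set beside them, -3.8 kcal/mol is the first reaction's zero-point step; the 5,363 computed reactions in which one molecule stays one have a median of -2.2 kcal/mol, with the first tenth at -3.9 kcal/mol and the last at -0.9 kcal/mol: it lies between the two tenths. The second reaction's zero-point step, -5.3 kcal/mol, lies between the first and the last tenth of the 1,588 computed reactions in which one molecule ends as more: median -4.2 kcal/mol, first and last tenth -6.1 kcal/mol and -2.3 kcal/mol.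

Which barrier stands above the other, and does the answer depend on the kind of energy? The calculation finds that in electronic energy the second reaction's barrier is the higher by 1.2 kcal/mol; in free energy (low modes after Grimme, 1 M) the first reaction's is, by 0.8 kcal/mol: the order has turned round.

Is the order of the two zero-point steps common among such pairs? Among computed pairs, the zero-point step is the lower for the reaction whose molecule ends as more, as in 73 of 100 pairs of this kind.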